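Student: Which bonds have to be made and broken in `[H]/N=[CH:7]\[C@H:9](O)[C@@H:2](N)[OH:8]>>N/[CH:2]=[CH:9]/O.[H]/N=[CH:7]\[OH:8]`, and what does the barrier of this step come to?

Tutor: Sorted by what happens to the bonds, this step stands with steps that start from one molecule, from two public data sets, recomputed alike, in which likewise a carbon-oxygen bond forms, a carbon-carbon bond breaks, a carbon-oxygen bond breaks and a carbon-carbon single bond becomes a double bond. Membership goes by the changing bonds and by which of them share an atom, not by what else the molecule bears; the largest member has 10 non-hydrogen atoms.

Take the labels in turn. C7-O8 forms, C9-C7 breaks, C2-O8 breaks, and C2-C9 rises to a double bond. The reactant is one open chain of three carbons. C7 stands at one end, with a hydrogen of its own and a double bond to an imine nitrogen that bears a hydrogen. C9, in the middle of the chain, bears a hydroxyl group and a hydrogen, and it is a stereocentre as drawn. C2, at the other end, bears an amino group, a hydrogen and the hydroxyl oxygen O8, and it is a stereocentre as drawn as well. At the saddle point the reacting atoms C2, C9, C7 and O8 form a ring of four atoms. One molecule becomes two. One product has the new double bond between C2 and C9, with the amino group on C2 and the hydroxyl group on C9 on opposite sides of it as drawn. In the other product, C7 bears the hydroxyl oxygen O8 in place of C9.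

On geometries from B3LYP-D3(BJ)/def2-SVP throughout: electronic energies in the gas phase, with barriers from the minimum at the reactant end of the path. Between M06-2X/def2-TZVP and ωB97M-V/def2-TZVP this step's barrier moves by -2.0 kcal/mol: from 62.0 kcal/mol to 60.0 kcal/mol. For that change the class's median is -2.2 kcal/mol over 343 steps computed alike; eight of ten lie between -3.1 kcal/mol and -0.5 kcal/mol; this step lies inside that span. With the median of the class added, the barrier at M06-2X/def2-TZVP met the one at ωB97M-V/def2-TZVP within 1.7 kcal/mol in eight of ten or more of the counted steps; the same sum and allowance serve for a next step computed alike. With nothing added this step's barriers at M06-2X/def2-TZVP and at ωB97M-V/def2-TZVP lie 2.0 kcal/mol apart; once the median is added the distance is 0.2 kcal/mol (the sum: 59.8 kcal/mol): within the allowance. This step is one of the 343 steps counted.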